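In `C[S@@:3]([CH2:8][C:1](F)=[CH2:5])=[O:9]>>C[S:3][O:9][CH2:5][C:1](F)=[CH2:8]`, S3 carries a methyl group and O9 and is bonded to C8; C8 is a methylene group joined to C1, which bears a fluorine atom and a double bond to C5, a methylene end with two hydrogens. As drawn, from left to right, this step is a [2,3]-sigmatropic rearrangement of an allylic sulfoxide or selenoxide (the Mislow-Evans type). The left side is a methyl sulfoxide whose allyl chain runs C8, C1, C5, with a defined configuration drawn at S3. The right side is an open-chain sulfenate ester: S3 holds the methyl group and O9, and O9 is bonded to C5. Its allyl chain ends in C8, a methylene end with a double bond to C1. The new bond on the product side is C5-O9, and the bond that is gone is C8-S3. C1-C8 rises to a double bond, and C5-C1 and S3-O9 each drop to a single bond. The sole substituent on the chain is the fluorine atom on C1, between the two carbons that change partner. One set of geometries, optimised at B3LYP-D3(BJ)/def2-SVP, serves both levels; the energies are electronic, in the gas phase; a reaction energy is the difference between the reactant and the product, each at its lowest located minimum. From B3LYP-D3(BJ)/def2-SVP to B3LYP-D3(BJ)/def2-TZVP this step's reaction energy goes from -9.0 kcal/mol to 3.7 kcal/mol: the reaction energy shifts by +12.7 kcal/mol; the reaction energy's sign turns between the two levels. Among the 139 steps counted for this class, the shift has its median at +11.6 kcal/mol; +6.5 kcal/mol to +13.0 kcal/mol holds eight of ten; this step, one of those counted, lies inside that span. For a further step of this class, the reaction energy at B3LYP-D3(BJ)/def2-TZVP is estimated as the one at B3LYP-D3(BJ)/def2-SVP plus 11.6 kcal/mol, usually to within 5.1 kcal/mol (how far the span above reaches from its median); the margin is on the shift between the two levels alone, not on how accurate either level is. For this step the rule yields -9.0 kcal/mol plus 11.6 kcal/mol, that is 2.6 kcal/mol, against 3.7 kcal/mol at B3LYP-D3(BJ)/def2-TZVP; the difference, 1.1 kcal/mol, is inside the margin.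

How often such an estimate holds was counted on some computed cases of the class; for further cases it may hold less often.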